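The bonds to make and break stand in the drawing `COC(=O)[N-:9]/[N+:2](C)=[N:7]/C.C1C[CH:8]=[CH:3]O1>>COC(=O)[N:9]1[N:2](C)[N:7](C)[C@@H:3]2OCC[C@H:8]12`: N7-C3 forms, N9-C8 forms, N7-N2 drops to a single bond, and C3-C8 drops to a single bond.

The step drawn here, read from left to right, is a 1,3-dipolar cycloaddition of an azimine to an alkene.

What are the two molecules on the left? One is an open chain of three nitrogens, N9, N2 and N7, with a formal negative charge on N9 and a formal positive charge on N2. The other is a dihydrofuran, a ring of five atoms with one oxygen and the double bond C3-C8.

What sits at the reacting atoms? N9 carries a methoxycarbonyl group, and N7 carries a methyl group, as does the middle nitrogen N2. C3 is bonded to the ring oxygen and one hydrogen; C8 is bonded to a ring methylene and one hydrogen.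

What stands on the right? The product is one neutral molecule of two rings that share C3-C8. The new ring holds five atoms, N9, N2, N7, C3 and C8, with the three nitrogens in a row; the other ring is that of the dihydrofuran, now saturated. No bond breaks on the way from left to right. C3 and C8 are drawn as stereocentres, each with its hydrogen.

The comparison is of electronic energies in the gas phase; the geometries come from B3LYP-D3(BJ)/def2-SVP and stay the same at both levels; each reaction energy is taken between the separate, relaxed molecules of the two sides.

From B3LYP-D3(BJ)/def2-SVP to B3LYP-D3(BJ)/def2-TZVP this step's reaction energy goes from -49.0 kcal/mol to -38.2 kcal/mol; that is a shift of +10.8 kcal/mol.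

Over 232 counted steps of this class, the median shift is +10.0 kcal/mol, with eight of ten between +8.5 kcal/mol and +11.5 kcal/mol; among those counted, this step lies inside that span.

With a further step of this class in hand, its reaction energy at B3LYP-D3(BJ)/def2-SVP plus 10.0 kcal/mol stands for the one at B3LYP-D3(BJ)/def2-TZVP; 1.5 kcal/mol is the margin, as far as that span reaches from the median; that margin is on the change of level alone.

Applied to this step, the rule turns -49.0 kcal/mol into -39.0 kcal/mol (plus 10.0 kcal/mol); the calculation at B3LYP-D3(BJ)/def2-TZVP has -38.2 kcal/mol, 0.8 kcal/mol away, inside the margin. B3LYP-D3(BJ)/def2-TZVP puts this step's reaction energy too high: on the same geometries ωB97M-V/def2-TZVP gives -50.0 kcal/mol.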